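`CC[N+:2](=[CH2:6])[O-:3].O=C1OC[CH:4]=[CH:8]1`

What happens to the barrier of this cycloaddition when the ethyl group on N2 is replaced by a (methoxycarbonyl)methyl group?

Good question; let us begin with the drawn structures and leave the energies for a moment. The ethyl member is `CC[N+:2](=[CH2:6])[O-:3].O=C1OC[CH:4]=[CH:8]1>>CC[N:2]1[CH2:6][C@@H:8]2C(=O)OC[C@@H:4]2[O:3]1`. On the left stands `[CH2:6]=[N+:2]([O-:3])CC`, where N2 carries the ethyl group and is bonded to both C6 and O3. Beside it stands the five-membered lactone `O=C1[CH:8]=[CH:4]CO1`, with its double bond between C4 and C8. C8 is attached to the carbonyl carbon, and C4 to the ring methylene.

Two bonds form, C6-C8 and O3-C4. C6-N2 drops to a single bond, and so does C8-C4. The product holds a new five-membered ring made of N2, C6, C8, C4 and O3, fused to the lactone.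

The second member starts from `[CH2:6]=[N+:2]([O-:3])CC(=O)OC` and meets the same lactone. The change sits directly on N2, an atom of the new ring, and the two atoms that gain a new bond on this side, C6 and O3, are its neighbours. The ester group itself stands one carbon away from N2.

That leaves several open questions. How high is each barrier? How long is each forming bond at the transition state? Where does each reaction end?

Energies are given in electronic energy at ωB97M-V/def2-TZVP//B3LYP-D3(BJ)/def2-SVP in the gas phase, unless something else is named, and a barrier is counted from the separated molecules. Each member's transition state is the endo one; the exo paths are not compared here. For this pair, the calculation finds that going from the ethyl member to the (methoxycarbonyl)methyl member lowers the barrier in electronic energy above the separated molecules at ωB97M-V/def2-TZVP//B3LYP-D3(BJ)/def2-SVP in the gas phase by 1.1 kcal/mol, from 8.9 kcal/mol to 7.8 kcal/mol.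

Now we can look at the two transition states, one bond at a time. By bond order is meant the Wiberg bond order in the IAO basis, at B3LYP-D3(BJ)/def2-SVP. Take C6-C8 now: C6-C8 at the transition state of the (methoxycarbonyl)methyl member, 2.20 Å, is longer than that bond at the transition state of the ethyl member, 2.14 Å. Turning to O3-C4, the two members are about the same in the O3-C4 distance, the mean share of their change in bond order that the two forming bonds have made and the synchronicity, all at the transition state. Within the ethyl member, at the transition state of the ethyl member, O3-C4 and C6-C8 are about equally far along. As for the position along the path, the transition state is central in both members.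

Next we can look at where the step ends, at the fused product. Here the reaction energy in electronic energy between the separate, relaxed molecules of the two sides at ωB97M-V/def2-TZVP//B3LYP-D3(BJ)/def2-SVP in the gas phase for the ethyl member, -34.7 kcal/mol, and that for the (methoxycarbonyl)methyl member, -34.2 kcal/mol, are about the same.

The energies from the geometry optimisation offer a second view of the same two barriers: the barrier in electronic energy above the separated molecules at B3LYP-D3(BJ)/def2-SVP in the gas phase for the (methoxycarbonyl)methyl member, 0.0 kcal/mol, is lower than that for the ethyl member, 3.6 kcal/mol.

Does the barrier go along with the C6-C8 distance at the transition state?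

In this pair the lower barrier in electronic energy above the separated molecules at ωB97M-V/def2-TZVP//B3LYP-D3(BJ)/def2-SVP in the gas phase goes with the longer C6-C8 distance at the transition state.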